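`O=[C:2]([N:4]=[N+:7]=[N-:1])[C:9]1(C2OCCO2)CCC1>>[N:1]#[N:7].O=[C:2]=[N:4][C:9]1(C2OCCO2)CCC1`

`O=[C:2]([N:4]=[N+:7]=[N-:1])[C:9]1(c2ccccc2F)CCC1>>[N:1]#[N:7].O=[C:2]=[N:4][C:9]1(c2ccccc2F)CCC1`

One class holds both reactions shown: taken from left to right as drawn, either one is a Curtius rearrangement.

Both reactions share one frame. In the 1,3-dioxolan-2-yl member and in the 2-fluorophenyl member alike, the left-hand side is one molecule, a carbonyl azide on a cyclobutane ring, and the right-hand side is two molecules, dinitrogen and an isocyanate on the cyclobutane ring. On the left, the carbonyl carbon C2 bears the oxygen, the ring carbon C9 and N4, the start of the azide chain N4, N7, N1. The right-hand side has a new bond, C9-N4, which joins the ring carbon to nitrogen. C9-C2 is gone, and N4-N7 is gone as well. N7 and N1 make up the dinitrogen molecule, and N7-N1, drawn double on the left, is a triple bond on the right. C2-N4 rises to a double bond, which gives the chain from the oxygen through C2 and N4 to C9.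

The one group that is changed stands on C9, directly on an atom whose bonds change, on each side of both reactions. Its neighbour across C9 is C2 on the left and N4 on the right. The 1,3-dioxolan-2-yl group is a five-membered ring with two oxygens, attached through the carbon between them. The 2-fluorophenyl group is attached through a ring carbon, and its fluorine stands on the neighbouring ring carbon.

Reactants and products keep their gas-phase structures, and the solvent model is applied to these in a single-point calculation; neither the kind of energy nor the level changes: each number is an electronic reaction energy at B3LYP-D3(BJ)/def2-SVP; either member's reaction energy is a difference between the separate, relaxed molecules of the two sides: right-hand side less left-hand side; which member has the lower, that is the more negative, reaction energy is said only for differences above 1.0 kcal/mol.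

Taken in the gas phase, the reaction energy is -48.7 kcal/mol in the 1,3-dioxolan-2-yl member's case and -43.9 kcal/mol in the 2-fluorophenyl member's; the two differ by 4.8 kcal/mol, with the 1,3-dioxolan-2-yl member the lower.

The 1,3-dioxolan-2-yl member has a reaction energy of -47.9 kcal/mol in a conductor-like polarizable continuum model of toluene, the 2-fluorophenyl member one of -43.4 kcal/mol: the 1,3-dioxolan-2-yl member is lower in reaction energy by 4.5 kcal/mol.

The difference, the 2-fluorophenyl member's reaction energy less the 1,3-dioxolan-2-yl member's, is what a formal exchange would cost or give: the 2-fluorophenyl member's reaction forwards together with the 1,3-dioxolan-2-yl member's backwards.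

Putting the conductor-like model of toluene in place of the gas phase shifts the 1,3-dioxolan-2-yl member's reaction energy by +0.8 kcal/mol and the 2-fluorophenyl member's by +0.5 kcal/mol; the difference was +4.8 kcal/mol and becomes +4.5 kcal/mol: a change of 0.3 kcal/mol.

Within the class (297 counted pairs from 203 reactions), one reaction energy shifts by 0.3 kcal/mol and a pair's difference by 0.2 kcal/mol (median sizes); in eight pairs out of ten the difference changes by 0.5 kcal/mol at most; 148 pairs can be ranked in the gas phase, and in the conductor-like model of toluene the ranking is unchanged in 139, reversed in none and lost, as too close, in 9; this pair was itself counted.

Looking ahead to the next pair of this class, the difference in the conductor-like model of toluene can be put equal to the one in the gas phase, a rule that is off by 0.5 kcal/mol or less eight times out of ten; the lower member stays the lower in 139 of 148 pairs that can be ranked; for a single reaction energy the median shift is 0.3 kcal/mol, above the difference's 0.2 kcal/mol yet under two times that; what is measured is the change of medium, not the error of the continuum model.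

This pair's own difference changes by 0.3 kcal/mol between the two settings, within the rule's 0.5 kcal/mol; the ranking is the same both times: the 1,3-dioxolan-2-yl member lies lower in the gas phase and in the conductor-like model of toluene.

How often such an estimate holds was counted on some computed cases of the class; for further cases it may hold less often.

For steps of this kind the more reliable ωB97M-V/def2-TZVP puts the gas-phase reaction energy about 9 kcal/mol lower than B3LYP-D3(BJ)/def2-SVP does.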